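Take the structures the way a synthetic chemist does, starting from what hangs on the reacting carbons. The step as drawn is `CO/[CH:7]=[CH:6]/CCC/[CH:2]=[CH:4]/[C:3](F)=[CH2:8]>>CO[C@H:7]1[CH2:8][C:3](F)=[CH:4][C@H:2]2CCC[C@@H:6]21`. C7 carries a methoxy group and one hydrogen, and its double-bond partner C6 carries the end of a chain of three methylene groups. That chain runs to C2, one end of the diene C2, C4, C3, C8, whose other end is C8, a bare methylene. C3, next to C8, carries the fluorine, and C4, next to C2, holds one hydrogen. The chain joins C6 to C2, so the alkene and the diene belong to one molecule.

Two bonds form, C8-C7 and C2-C6. C3-C4 rises to a double bond, while C8-C3, C4-C2 and C7-C6 each drop to a single bond. In the product as drawn, a six-membered ring is fused to a five-membered ring, and the fluorine stands on the one remaining double bond. C2 and C6 become the two fusion carbons, each with one hydrogen. The methoxy group stays on C7, now a ring carbon bonded to C8, and C8 becomes a ring methylene between C7 and C3.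

The step drawn here, read from left to right, is an intramolecular Diels-Alder reaction. At the saddle point the ring fusion is trans.

Now for the path itself, from the reactant end to the product end, with two conventions laid down beforehand. In what comes, unless something else is named, an energy here is an electronic energy at B3LYP-D3(BJ)/def2-SVP in the gas phase and a barrier is counted from the minimum at the reactant end of the path. Throughout, the bond orders are of Wiberg's kind, in the IAO basis.

Where on the path does the transition state lie? The transition state comes at 43% of the stretch of the path in which the bonds change. The bonds to read at that spot are C8-C7 and C2-C6: the point at 43% of the stretch of the path in which the bonds change has an electronic energy at B3LYP-D3(BJ)/def2-SVP in the gas phase of 28.4 kcal/mol above the minimum at the reactant end of the path, with 2.32 Å for C8-C7 (bond order 0.34), 2.13 Å for C2-C6 (0.42).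

How far have the two new bonds come there, by their bond orders? The two forming bonds have made 39% of their change in bond order at the transition state, on average: by that measure (under 40% early, over 60% late) it is early; where it lies on the way, in per cent of the stretch, is another measure. The path has a single stage.

How high is the barrier that a chemist has to get this ring closure over? The calculation gives a 28.4 kcal/mol barrier above the minimum at the reactant end of the path, in electronic energy at B3LYP-D3(BJ)/def2-SVP in the gas phase. Beside it stands a 33.1 kcal/mol barrier above the minimum at the reactant end of the path, in electronic energy at ωB97M-V/def2-TZVP//B3LYP-D3(BJ)/def2-SVP in the gas phase.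

Then C8-C7 and C2-C6 again: the point at 100% of the stretch of the path in which the bonds change has an electronic energy at B3LYP-D3(BJ)/def2-SVP in the gas phase of 12.6 kcal/mol below the minimum at the reactant end of the path, with 1.70 Å for C8-C7 (bond order 0.91), 1.61 Å for C2-C6 (0.94). At 100% of that stretch the path is not yet at its end: the energy there lies 16.0 kcal/mol above the minimum at the product end of the path. For the whole step the calculation arrives at a reaction energy that comes to -28.6 kcal/mol between the minima at the two ends of the path, in electronic energy at B3LYP-D3(BJ)/def2-SVP in the gas phase.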